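`ClC(Cl)(Cl)[C:9]([O:1][C@H:3](c1ccco1)[CH:2]=[CH2:4])=[NH:5]`

Seeing the structures, the forecaster judged the trichloromethyl group on C9 to be the feature that steers this step. The step as drawn is `ClC(Cl)(Cl)[C:9]([O:1][C@H:3](c1ccco1)[CH:2]=[CH2:4])=[NH:5]>>ClC(Cl)(Cl)[C:9](=[O:1])[NH:5][CH2:4]/[CH:2]=[CH:3]\c1ccco1`. As drawn, from left to right, this step is a [3,3]-sigmatropic rearrangement of an allylic imidate to an amide (the Overman type).

On the left, C9 carries the trichloromethyl group, O1 and N5, and O1 is joined to C3, which bears the furan ring and the vinyl group made of C2 and C4. On the right, N5 is joined to C4, and C9 carries O1 as a carbonyl oxygen. O1-C3 breaks and N5-C4 forms in the same step. C2-C4 drops to a single bond, and C3-C2 rises to a double bond. C9-O1 rises to a double bond, and N5-C9 drops to a single bond. The reacting atoms O1, C9, N5, C4, C2 and C3 form a ring of six atoms at the transition state, and the shape of that ring is a chair.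

The forecaster reasoned that the trichloromethyl group would pull electron density from C9. It reasoned that the imidate nitrogen should then be a weaker nucleophile, and that O1 should be a good leaving partner. The forecaster argued that the furan ring should take up positive character on C3 as O1-C3 stretched. The forecaster pictured a saddle point with O1-C3 already long and N5-C4 still distant from bonding. The forecaster judged that the transition state would be central, midway along the path.

On the energy, the forecaster expected the furan ring to lower the barrier by stabilising cationic character at C3. It expected a pseudoaxial place for that ring in the chair to win part of this back. It expected the cyclic transition state to cost further free energy through lost rotational freedom. The forecaster concluded that these effects would balance at one figure for the barrier.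

The first number to settle is the height of the climb. Unless something else is named, an energy here is a free energy (harmonic, 1 M) at ωB97M-V/def2-TZVP on geometries from B3LYP-D3(BJ)/def2-SVP in the gas phase and a barrier is counted from the reactant at its lowest located minimum. For this step the calculation arrives at a barrier that comes to 33.7 kcal/mol above the reactant at its lowest located minimum, in free energy (harmonic, 1 M) at ωB97M-V/def2-TZVP//B3LYP-D3(BJ)/def2-SVP in the gas phase. The blind forecast of 28.0 kcal/mol for the barrier in free energy (harmonic, 1 M) above the reactant at its lowest located minimum at ωB97M-V/def2-TZVP//B3LYP-D3(BJ)/def2-SVP in the gas phase proved 5.7 kcal/mol too low. The computed balance of the step is a reaction energy of -20.4 kcal/mol between the reactant and the product, each at its lowest located minimum, in free energy (harmonic, 1 M) at ωB97M-V/def2-TZVP//B3LYP-D3(BJ)/def2-SVP in the gas phase.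

The geometry comes next, beginning with the bond that is lost. The reactant has O1-C3 measuring 1.46 Å at the reactant end of the path. The optimised structure has O1-C3 measuring 2.04 Å at the transition state. The forecast of 2.05 Å for O1-C3 proved 0.01 Å too long, which counts as a hit.

The new bond is the second question of geometry. The product side has N5-C4 measuring 1.45 Å at the product end of the path. At the saddle point the computed structure shows N5-C4 measuring 2.48 Å at the transition state. The forecast of 2.35 Å for N5-C4 proved 0.13 Å too short, which counts as a hit.

Bond orders and charges give a second view of the same structure. Bond orders are Wiberg bond orders in the IAO basis and charges are IAO charges, at B3LYP-D3(BJ)/def2-SVP. The two bonds drawn as forming and breaking stand at N5-C4 with a bond order of 0.17 at the transition state and O1-C3 with a bond order of 0.32. On the imidate side the structure has C9-O1 with a bond order of 1.37 and N5-C9 with a bond order of 1.62. On the allyl side it has C3-C2 with a bond order of 1.27 and C2-C4 with a bond order of 1.66.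

Two atoms of the ring can be followed by their charges. The oxygen appears as O1 with a charge of -0.35 e at the reactant end of the path and as O1 with a charge of -0.45 e at the transition state. The terminal carbon appears as C4 with a charge of -0.28 e at the reactant end of the path and as C4 with a charge of -0.17 e at the transition state.

How far has each bond come on its way to the product? O1-C3 has covered 63% of the way to its product bond order. N5-C4 has covered 16% of the way to its product bond order. Along the path O1-C3 changes before N5-C4, and the path has a single stage. The two forming and breaking bonds have made 40% of their change in bond order on average at the transition state. The blind forecast that the transition state would be central does not hold: the saddle point is early.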